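Here is the reaction as drawn: `O=C(Nc1ncc(C#N)c(c1)OCCOC)N1CCCc2c1nc(C=O)c(CN1C(=O)C([N:7](CC1)C)(C)C)c2.[Cl:5][CH2:3]C(=O)NC>>CNC(=O)[CH2:3][N@@+:7]1(C)CCN(Cc2cc3c(nc2C=O)N(C(=O)Nc2cc(OCCOC)c(C#N)cn2)CCC3)C(=O)C1(C)C.[Cl-:5]`. The first thing the forecaster thought was that two neutral partners would turn into a cation and an anion. The drawing shows a substitution of halide by a tertiary amine. In the drawing, N7-C3 forms and C3-Cl5 breaks.

The forecaster argued that the separating charges would be paid for only by their mutual attraction and by the large substrate. This type of step should therefore be costly. The chloroacetamide was thought to help in two ways. Its carbonyl group should ease the attack at C3, and its amide hydrogen could lean toward the departing chloride. N7 was expected to be a fairly basic amine nitrogen, richer in electrons than the lactam nitrogen of the same ring. The forecaster reasoned that the methyl group on N7 and the neighbouring carbon with its two methyl groups would resist the incoming carbon. The lactam carbonyl group should also draw some electron density through the ring. From these points the forecaster inferred a value for the free energy barrier.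

The forecaster turned next to the shape of the saddle point. It reasoned that separating the charges without outside help would stretch C3-Cl5 strongly. The resistance at N7 should keep N7-C3 long, clearly longer than the final bond.

Both geometries and energies were obtained with OrbMol v2, which is a neural network potential. For the energies, barriers count from the two partners' complex, as gas-phase free energy (298 K, 1 atm, low modes after Grimme), if nothing else is said. How high does this step stand? The calculation arrives at a barrier of 35.8 kcal/mol. The blind forecast of 29.0 kcal/mol for the barrier lay 6.8 kcal/mol too low. The path started from a single initial conformer.

Now to the molecules at the top of that climb. For what comes next, Wiberg bond orders and charges come from GFN2-xTB. The substrate has given up charge at the transition state, and the chloroacetamide has taken up charge at the transition state. The three reacting atoms stand with N7-C3-Cl5 at 168° in the transition structure.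

The new bond comes first, with an N7-C3 separation of 1.51 Å at the path's end. Next comes an N7-C3 bond order of 0.39 at the transition state, beside N7-C3 of length 2.00 Å at the saddle point. The guess of 2.00 Å for N7-C3 was right to the printed digit.

On the other side of C3, the reactant has C3-Cl5 of length 1.79 Å at the path's reactant end. Against that stand a C3-Cl5 bond order of 0.46 at the saddle point and a C3-Cl5 distance of 2.36 Å in the transition structure. The forecast of 2.40 Å for C3-Cl5 lay 0.04 Å too long. The potential was trained to match ωB97M-V with def2-TZVPD.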